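Student: How close can somebody come to the transition state of this ring closure with nothing but the drawn structures to go on?

Let us start with what the forecaster could see, and what not. It had the reactant `O/[CH:3]=[CH:5]/C=C\[CH:6]=[O:8]`, the product `O[CH:3]1[O:8][CH:6]2C=C[CH:5]21`, the list of bonds that change, and the method that was going to be used. It had no energy, no length and no bond order from the calculation.

The drawings themselves already say a good deal. In the reactant, C3 carries the hydroxyl group and is doubly bonded to C5. A chain of two further carbon atoms, joined by a double bond, links C5 to the aldehyde carbon C6, which is doubly bonded to O8. In the product C6-C5 is a new bond and C3-O8 is a new bond. C3-C5 drops to a single bond, and C6-O8 drops to a single bond as well. The product is a bicycle: one ring holds C3, O8, C6 and C5, the other holds C5, C6 and the two chain carbons, and the two rings share the C6-C5 edge. The four reacting atoms C3, C5, C6 and O8 form a ring of four atoms at the transition state.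

From there the forecaster reasoned as follows. It reasoned that a product with two small rings made at once should lie well above the reactant in energy. The transition state should therefore look like the product and come late, with both forming bonds already shortened. The forecaster thought that the hydroxyl group on C3 and the polarity of the carbonyl group would help the carbon-oxygen contact somewhat more than the carbon-carbon contact. It therefore expected the carbon-oxygen distance to be the shorter of the two at the transition state. The forecaster argued that the chain would have to give up its conjugation to bring the ends together, and that this would add to the barrier. The barrier was expected to exceed that of an ordinary electrocyclization.

Now to the calculation, beginning with the geometry of the saddle point. The optimised structure has C6-C5 measuring 1.88 Å at the transition state, against C6-C5 measuring 1.55 Å at the product end of the path. On this carbon-carbon distance, the blind forecast of 2.15 Å for C6-C5 at the transition state was 0.27 Å too long. The other new contact appears with C3-O8 measuring 1.99 Å, and the same bond ends as C3-O8 measuring 1.43 Å at the product end of the path. The blind forecast of 2.05 Å for C3-O8 at the transition state was 0.06 Å too long, which counts as a hit. But the guess that the carbon-oxygen distance would be the shorter of the two at the transition state does not hold: it is the longer.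

Lengths tell only part of how far a bond has come, and bond orders add to them. A word on definitions: the bond orders are of Wiberg's kind, in the IAO basis and the charges are IAO charges, at B3LYP-D3(BJ)/def2-SVP. By that count, C6-C5 has covered 55% of the way to its product bond order at the transition state, while C3-O8 has covered 29% of the way to its product bond order. For the pair, the two forming bonds have made 42% of their change in bond order on average. Concerning the place of the saddle point on the path, the blind forecast that the transition state would be late does not hold: this is a central transition state.

What remains is the height of the climb. The convention comes before the number: barriers are counted from the minimum at the reactant end of the path; unless something else is named they are given in electronic energy, in the gas phase, at ωB97M-V/def2-TZVP//B3LYP-D3(BJ)/def2-SVP. The product end of the path lies at a 25.9 kcal/mol reaction energy in electronic energy between the minima at the two ends of the path at ωB97M-V/def2-TZVP//B3LYP-D3(BJ)/def2-SVP in the gas phase. For the saddle point the calculation finds a 67.2 kcal/mol barrier in electronic energy above the minimum at the reactant end of the path at ωB97M-V/def2-TZVP//B3LYP-D3(BJ)/def2-SVP in the gas phase. Set against that value, the blind forecast of 44.0 kcal/mol for the barrier in electronic energy above the minimum at the reactant end of the path at ωB97M-V/def2-TZVP//B3LYP-D3(BJ)/def2-SVP in the gas phase was 23.2 kcal/mol too low.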